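Let us put the cyclopropyl reaction on the board: `CC(C)/[CH:2]=[S+:6]/[O-:5].C1CC1[CH:4]=[CH2:7]>>CC(C)[C@@H:2]1[S:6][O:5][CH2:7][C@H:4]1C1CC1`. The dipole `CC(C)/[CH:2]=[S+:6]/[O-:5]` carries an isopropyl group on C2, its carbon end, and O5 is its oxygen end. C4 of the alkene `[CH2:7]=[CH:4]C1CC1` carries the cyclopropyl group, and C7 is a bare methylene end. Two bonds form, C2-C4 and O5-C7. C4-C7 drops to a single bond. C2-S6 drops to a single bond as well. The product ring holds five atoms: C2, C4, C7, O5 and S6.

Now we change one thing: the partner becomes `[CH2:7]=[CH:4]C1CCC1`, with a cyclobutyl group on C4. The varied group stands directly on an atom that gains a bond, and the isopropyl group stands on the other end of that new bond.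

What should that change do? The forecaster reasoned that the electronic difference would decide. It expected the bent bonds of the cyclopropyl group to conjugate with the double bond and to make C4 a better donor toward C2, but it was probably mistaken about C4, since such conjugation makes the far carbon, C7, the better donor. The forecaster expected the cyclobutyl group to behave like an ordinary alkyl group. It thought the ring hydrogens of that group would reach toward the isopropyl group and add a small penalty. The forecaster concluded that the cyclopropyl member would have the lower barrier; it guessed the width of the gap as well.

Energies are given in electronic energy at ωB97M-V/def2-TZVP//B3LYP-D3(BJ)/def2-SVP in the gas phase, unless something else is named, and a barrier is counted from the separated molecules. The blind forecast that the cyclopropyl member would have the lower barrier does not hold: the barrier in electronic energy above the separated molecules at ωB97M-V/def2-TZVP//B3LYP-D3(BJ)/def2-SVP in the gas phase for the cyclobutyl member, 22.2 kcal/mol, is lower than that for the cyclopropyl member, 23.4 kcal/mol. On the width of the gap, the blind forecast of 1.5 kcal/mol for the gap by which the cyclopropyl member would lie below the other, both barriers taken in electronic energy above the separated molecules at ωB97M-V/def2-TZVP//B3LYP-D3(BJ)/def2-SVP in the gas phase, came out 2.7 kcal/mol too large. Across the pair, the barrier in electronic energy above the separated molecules at ωB97M-V/def2-TZVP//B3LYP-D3(BJ)/def2-SVP in the gas phase of the cyclobutyl member lies 1.2 kcal/mol below that of the cyclopropyl member.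

Now we look at each transition state. In both members the reacting atoms form a ring of five atoms, and the shape is exo. The varied group sits on C4. The bond to ask about is C2-C4, then O5-C7. The cyclopropyl member has lengths of 2.26 Å for C2-C4 and 2.11 Å for O5-C7 at the transition state of the cyclopropyl member. The cyclobutyl member has lengths of 2.23 Å for C2-C4 and 2.14 Å for O5-C7 at the transition state of the cyclobutyl member. Bond orders are Wiberg bond orders in the IAO basis, at B3LYP-D3(BJ)/def2-SVP. The two members are about the same in the C2-C4 distance, the share of its change in bond order that C2-C4 has made and the share of its change in bond order that O5-C7 has made, all at the transition state.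

How do the two forming bonds stand against each other within each member? At the transition state of the cyclopropyl member, C2-C4 and O5-C7 are about equally far along, and at the transition state of the cyclobutyl member, C2-C4 and O5-C7 are about equally far along. The transition state is early in both members.

As for where the step ends, the reaction energy in electronic energy between the separate, relaxed molecules of the two sides at ωB97M-V/def2-TZVP//B3LYP-D3(BJ)/def2-SVP in the gas phase for the cyclopropyl member, -35.2 kcal/mol, is higher than that for the cyclobutyl member, -36.3 kcal/mol. Last on the board, the barrier in electronic energy above the separated molecules at B3LYP-D3(BJ)/def2-SVP in the gas phase for the cyclopropyl member, 12.2 kcal/mol, is higher than that for the cyclobutyl member, 11.1 kcal/mol.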